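What did the forecaster have to go on? It saw the two drawn molecules, the product, the bonds that change, and the question. It saw no energy, no length and no bond order from any calculation.

The structures themselves are quickly read. The whole step is `C[C:9]#[N:6].[H]/N=C/[CH:7]=O>>[H]/N=C/[C:7](=O)/[N:6]=[CH:9]/C`. To name the molecules, partner A is `[H]/N=C/[CH:7]=O`, which bears H7 and C7, and partner B is `C[C:9]#[N:6]`, which bears N6 and C9. In partner A the carbon C7 carries a carbonyl oxygen, the hydrogen H7 and an imine carbon. In partner B the carbon C9 carries a methyl group and is triply bonded to N6. In the product, `[H]/N=C/[C:7](=O)/[N:6]=[CH:9]/C`, the former H7 sits on C9 and C7 is joined to N6. C9-H7 forms, C7-N6 forms and C7-H7 breaks. The reacting atoms C7, H7, C9 and N6 form a ring of four atoms at the transition state.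

How high should the barrier be? The forecaster reasoned that a hydrogen passing between two carbons in such a small ring would find poor orbital overlap. It thought that the new carbon-nitrogen bond would be only partly made at that moment, and that no relay of charge would soften the passage. The forecaster judged the nitrile nitrogen to be a poor nucleophile, and it expected bending at N6 to cost energy. The imine next to C7 was expected to help the approach of the nitrogen somewhat. The aldehyde carbon-hydrogen bond was thought to be hard to cleave. From all this the forecaster concluded that the climb would be high.

What should the saddle point look like? The forecaster pictured C7-H7 as stretched, with the hydrogen expected roughly midway between the two carbons. It expected C7-N6 to be still long. Making and breaking were both guessed to stand about midway, so the forecaster expected a central transition state.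

Now to the optimised geometry, beginning with the bond that breaks. The path sets out with C7-H7 at 1.12 Å at the reactant end of the path. The saddle point has C7-H7 at 1.38 Å at the transition state. On this length, the forecast of 1.40 Å for C7-H7 is 0.02 Å longer than the calculated value and counts as a hit.

How close has the nitrogen come to the carbonyl carbon? The same structure shows C7-N6 at 1.86 Å, and the path finishes with C7-N6 at 1.38 Å at the product end of the path. The blind forecast of 1.80 Å for C7-N6 at the transition state is 0.06 Å shorter than the calculated value and counts as a hit.

What moves in the imaginary mode? The structure has a single imaginary frequency of 1181i cm-1. Within that mode, of the stretching of the three forming and breaking bonds in the imaginary mode, C9-H7 makes up 51%, and of the stretching of the three forming and breaking bonds in the imaginary mode, C7-H7 makes up 46%.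

How far have the bonds come? A convention is needed here: bond orders are Wiberg bond orders in the IAO basis and charges are IAO charges, at B3LYP-D3(BJ)/def2-SVP. For the hydrogen's old bond, C7-H7 has made 55% of its change in bond order at the transition state. For its new one, C9-H7 has made 41% of its change in bond order, and for the carbon-nitrogen bond, C7-N6 has made 40% of its change in bond order. As an overall figure, on average the three forming and breaking bonds stand at 45% of their change in bond order. Regarding the place of the saddle point along the path, the blind forecast that the transition state would be central holds: the transition state is central.

What does the climb cost? For the energies, the level is ωB97M-V/def2-TZVP//B3LYP-D3(BJ)/def2-SVP in the gas phase and the energies are given in electronic energy, unless something else is named; a barrier is counted from the complex of the two partners. Splitting the height above the separated molecules into parts, the 28.7 kcal/mol of electronic energy to distort partner A, the 14.0 kcal/mol of electronic energy to distort partner B and the electronic interaction energy of 14.9 kcal/mol between them add up to the barrier of 57.6 kcal/mol in electronic energy above the separated molecules at B3LYP-D3(BJ)/def2-SVP in the gas phase. Between its two ends the path has a reaction energy of -8.3 kcal/mol in electronic energy between the minima at the two ends of the path at ωB97M-V/def2-TZVP//B3LYP-D3(BJ)/def2-SVP in the gas phase. The calculation arrives at a barrier in electronic energy above the complex of the two partners at ωB97M-V/def2-TZVP//B3LYP-D3(BJ)/def2-SVP in the gas phase that comes to 65.5 kcal/mol. Set against that figure, the blind forecast of 51.0 kcal/mol for the barrier in electronic energy above the complex of the two partners at ωB97M-V/def2-TZVP//B3LYP-D3(BJ)/def2-SVP in the gas phase lies 14.5 kcal/mol under the calculated value.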